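In `C[Si](C)(C)O[C:3]1=[CH:9][CH:1]=[CH:6][C@@H:8]1[SiH3:7]>>C[Si](C)(C)O[C:3]1=[CH:8][C@@H:6]([SiH3:7])[CH:1]=[CH:9]1`, the bond to be made is Si7-C6 and the bond to be broken is Si7-C8. The step drawn here, read from left to right, is a [1,5]-sigmatropic shift of a silyl group around a cyclopentadiene ring. The reactant is a cyclopentadiene with five ring carbons, which run C3, C9, C1, C6, C8 and back to C3. Double bonds are drawn at C9-C3 and C6-C1, and C1-C9 is drawn single. C8 is the one saturated ring carbon of the reactant: it bears one hydrogen and the silyl group, whose silicon Si7 carries three hydrogens, and it is drawn as a stereocentre. C9, C1 and C6 each bear one hydrogen. C3 bears no hydrogen; its substituent is a trimethylsilyloxy group, attached through oxygen. The molecule therefore holds two silicon atoms, Si7 and the silicon of the trimethylsilyl group, and the list of bonds that change involves Si7 alone. C6 and C8 are direct neighbours in the ring, so the silyl group passes between adjacent carbons. Si7-C8 breaks and Si7-C6 forms in the same step. Around the ring, C8-C3 rises to a double bond and C1-C9 rises to a double bond, while C6-C1 drops to a single bond and C9-C3 drops to a single bond. New in the product is the saturated carbon C6, which bears one hydrogen and Si7 and is drawn as a stereocentre; C8 now bears one hydrogen and stands between C3 and C6, one ring atom apart from each of the two substituted carbons. Barriers from the reactant at its lowest located minimum, in electronic energy, in the gas phase, on geometries optimised at B3LYP-D3(BJ)/def2-SVP. At B3LYP-D3(BJ)/def2-SVP this step's barrier is 16.2 kcal/mol, at ωB97M-V/def2-TZVP 14.5 kcal/mol: a move by -1.7 kcal/mol. The class's own record, 212 steps computed alike: a median move of -1.7 kcal/mol, eight of ten from -2.6 kcal/mol to -1.3 kcal/mol: this step lies inside that span. The barrier at B3LYP-D3(BJ)/def2-SVP with the class's median added came within 0.9 kcal/mol of the barrier at ωB97M-V/def2-TZVP in eight of ten or more of these steps: allow for as much on a next step of the class. Held against this step: the sum, 14.5 kcal/mol, lies 0.0 kcal/mol from the barrier at ωB97M-V/def2-TZVP, 14.5 kcal/mol: inside the allowance.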